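In `CO[C:2]1=[CH:10][C@H:6]2[O:5][C:1](=O)[C@@H:3]1[C:11](C)=[C:7]2SC>>CO[c:2]1[cH:10][cH:6][c:7](SC)[c:11](C)[cH:3]1.O=[C:1]=[O:5]`, C3 and C6 each bear one hydrogen. The ring neighbours of C3 are C2, which carries the methoxy group, and C11, which carries the methyl group. The ring neighbours of C6 are C10, which carries a hydrogen, and C7, which carries the methylthio group. The reactant contains a ring of six carbon atoms with two double bonds. One double bond joins C2 to C10, and the other joins C11 to C7. C3 and C6 are also linked through a lactone unit: C3 is bonded to the carbonyl carbon C1, C1 to the oxygen O5, and O5 to C6. Two bonds of the reactant break: C3-C1 and C6-O5. C1 leaves with its carbonyl oxygen and O5 as carbon dioxide, and O5-C1 rises to a double bond. The carbon ring that remains is a benzene ring, in which C3 and C6 each hold their hydrogen and two ring neighbours.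

We have computed 47 reactions of this reaction's class ourselves and counted them into a card (the numbers of one class's reactions, counted together); as drawn, each of them is a retro-Diels-Alder loss of carbon dioxide from the bicyclic adduct of a 2-pyrone and an alkyne; all of them start from the adduct of 2-pyrone, or a 2-pyrone with one group at position 3, 4, 5 or 6, and a disubstituted alkyne; their size: 11 to 15 non-hydrogen atoms in all. The setting: electronic energy, ωB97M-V/def2-TZVP//B3LYP-D3(BJ)/def2-SVP, the gas phase; a barrier is measured from the minimum at the reactant end of the path. The card's barriers have a median of 19.2 kcal/mol; eight of ten lie between 16.9 kcal/mol and 21.3 kcal/mol. Estimating each member by the median of all the others gives a mean absolute error of 1.9 kcal/mol, and 68% of the members come out within two kcal/mol. Made without this reaction, the estimate is 19.3 kcal/mol. 17.8 kcal/mol is the barrier from this reaction's own calculation. This barrier lies inside the span in which eight of ten of the card's barriers lie. The estimate is 1.5 kcal/mol too high; this miss is smaller than the card's mean error, 1.9 kcal/mol. At the saddle point, C3-C1 measures 1.67 Å to 1.81 Å in eight of ten of the card's reactions, 1.74 Å by the card's estimate and 1.71 Å in the calculation; C6-O5 measures 1.88 Å to 1.96 Å in eight of ten of the card's reactions, 1.93 Å by the card's estimate and 1.96 Å in the calculation.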